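To the forecaster, the reactant `[H]/[C-:1]=C1\CC[C:7](C)([CH3:5])[N+:8]1=C` was a charge-separated five-membered ring that should open by handing a methyl hydrogen to its own carbanion centre. The forecaster reasoned that the formal charges would be quenched in the neutral open-chain product. It reasoned that C7, carrying two methyl groups, would support the cleavage of its bond to nitrogen. The forecaster argued that the carbanion carbon C1 would act as a strong internal base, so that the hydrogen transfer should be easy. The forecaster pictured a transition state in which the new bond to hydrogen would be well formed while the carbon-nitrogen bond would be stretched but not broken. From these thoughts the forecaster inferred its two distances, one for C1-H5 and one for C7-N8. The release of energy was expected to be large, and the forecaster concluded that the transition state should be central. The barrier was expected to be small for a reaction of this type, since the forecaster thought that the charged ring and the basic carbon would bring it down.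

The drawn structures fix the bookkeeping. In the reactant, C1 carries the formal negative charge and one hydrogen, and N8 carries the formal positive charge and an exocyclic methylene group. C7 is a ring atom bonded to N8, to a ring methylene, to one methyl group and to C5, the methyl carbon that bears H5. In the product `C=[N:8]C(CC[C:7](C)=[CH2:5])=[CH2:1]` the ring is open. C1-H5 forms, C5-H5 breaks and C7-N8 breaks, and C7-C5 rises to a double bond. The reacting atoms form a ring of six atoms at the transition state.

The geometry of the saddle point comes next. The calculation gives lengths of 1.35 Å for C1-H5 and 1.50 Å for C5-H5 and 1.67 Å for C7-N8 at the transition state. For the hydrogen between its two carbons, C5-H5 at the transition state, 1.50 Å, is longer than C1-H5, 1.35 Å.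

How far each bond has changed needs a measure: by bond order is meant the Wiberg bond order in the IAO basis, by charge the IAO charge, at B3LYP-D3(BJ)/def2-SVP on the data set's geometries. With that measure the calculation gives a bond order of 0.54 for C1-H5 at the transition state, a bond order of 0.41 for C5-H5 and a bond order of 0.68 for C7-N8. The bond between C7 and C5 shows a bond order of 1.14 for C7-C5. As shares of the whole change, C1-H5 has made 56% of its change in bond order, and C5-H5 has made 57% of its change in bond order. For the ring bond to nitrogen, C7-N8 has made 27% of its change in bond order. Set against the hydrogen transfer, at the transition state, C1-H5 is further along than C7-N8, and at the transition state, C7-N8 is less advanced than C5-H5. Over all of them, the three forming and breaking bonds have made 47% of their change in bond order on average at the transition state.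

The charges describe the same picture. The calculation gives a charge of -0.41 e on C1 and a charge of -0.49 e on C5, the two carbons that share the hydrogen. The hydrogen itself carries a charge of 0.15 e on H5. At the ring bond that opens, the calculation gives a charge of 0.14 e on C7 and a charge of 0.02 e on N8.

Now the question of height can be put. A convention comes before the values: energies are given in electronic energy at B3LYP-D3/TZVP in the gas phase, unless something else is named, and a barrier is counted from the reactant as the data set optimised it on its own. Bond orders and charges are ours, at B3LYP-D3(BJ)/def2-SVP on the geometries of the RGD1 data set; the energies are that set's own, at B3LYP-D3/TZVP; the set assigned the saddle point to this reaction with a trained classifier, and it reports no path followed from it at a DFT level. The calculation gives a barrier of 44.1 kcal/mol in electronic energy at B3LYP-D3/TZVP in the gas phase (above the reactant as the data set optimised it on its own). For the two sides it gives a reaction energy in electronic energy at B3LYP-D3/TZVP in the gas phase (between the molecules of the two sides, each as the data set optimised it on its own) that comes to -46.8 kcal/mol. The back reaction meets a 90.9 kcal/mol reverse barrier in electronic energy at B3LYP-D3/TZVP in the gas phase (above the product as the data set optimised it on its own).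

The verdicts are taken item by item. On the new bond to hydrogen: the blind forecast of 1.45 Å for C1-H5 at the transition state was 0.10 Å too long, which counts as a hit. On the ring bond to nitrogen: the forecast of 2.00 Å for C7-N8 was 0.33 Å too long. On the position of the saddle point: the blind forecast that the transition state would be central holds: the saddle point is central. On the barrier: the blind forecast of 22.0 kcal/mol for the barrier in electronic energy at B3LYP-D3/TZVP in the gas phase (above the reactant as the data set optimised it on its own) was 22.1 kcal/mol too low.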